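Start with what the forecaster had. It had the structures, the bonds that change, the level and the medium. It had no number of the calculation: no energy, no length, no charge.

I read the same drawing: `Fc1c(F)c(F)c([N:9]=[N+:1]=[N-:8])c(F)c1F.C=CC(=O)[CH:5]=[CH2:6]>>C=CC(=O)[C@@H:5]1[N:8]=[N:1][N:9](c2c(F)c(F)c(F)c(F)c2F)[CH2:6]1`.

The step drawn here, read from left to right, is a 1,3-dipolar cycloaddition of an azide to an alkene.

Partner A is `[N-:8]=[N+:1]=[N:9]c1c(F)c(F)c(F)c(F)c1F`, which bears N1, N8 and N9, and partner B is `C=CC(=O)[CH:5]=[CH2:6]`, which bears C5 and C6.

Now the connectivity. N9 carries the pentafluorophenyl ring. N8 is the terminal nitrogen, and N1 sits between the two. C5 carries the carbonyl group, and C6 is the methylene end. The second vinyl group stays as drawn. N9-C6 and N8-C5 are the new bonds, so a five-membered ring closes, with three nitrogens and two carbons in it. C6-C5 drops to a single bond. N9-N1 drops to a single bond too.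

Next, the forecaster's line of thought. The forecaster thought the conjugated carbonyl would leave the reacting double bond electron-poor. It mistook N8 for the nucleophilic end, which in an azide is the substituted nitrogen, here N9. It mistook C5 for the electrophilic carbon, which in an enone is the β carbon, here C6. The forecaster expected N8-C5 to be the shorter forming bond at the transition state. It expected N9-C6 to be the longer one. The forecaster reasoned that bringing two molecules together would add a cost to the free energy barrier. It concluded that both forming bonds would stay long relative to the final single bonds. The forecaster inferred from the exothermic ring closure that the transition state would be early.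

Now I go to the saddle point. There the carbonyl group is s-cis to the reacting double bond, and the reacting atoms form a ring of five atoms.

I take one forming bond at a time. The product end has N9-C6 at 1.47 Å at the product end of the path, and the optimised saddle point has N9-C6 at 2.06 Å at the transition state. The forecast of 2.30 Å for N9-C6 proved 0.24 Å too long.

Then the other new bond. Its product end shows N8-C5 at 1.49 Å at the product end of the path, and the saddle point shows N8-C5 at 2.23 Å at the transition state. The forecast of 2.12 Å for N8-C5 proved 0.11 Å too short, which counts as a hit. N9-C6 at the transition state, 2.06 Å, is shorter than N8-C5, 2.23 Å. The forecast that N8-C5 would be the shorter forming bond does not hold.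

How far have the bonds come? Bond orders are Wiberg bond orders in the IAO basis and charges are IAO charges, at B3LYP-D3(BJ)/def2-SVP. The two new bonds carry an N9-C6 bond order of 0.37 at the transition state and an N8-C5 bond order of 0.31. The azide chain and the old double bond carry an N9-N1 bond order of 1.36, an N8-N1 bond order of 2.14 and a C6-C5 bond order of 1.49. N9-C6 has made 39% of its change in bond order, and N8-C5 has made 32% of its change in bond order. The two forming bonds have made 36% of their change in bond order on average. The blind forecast that the transition state would be early holds: the transition state is early. Along the path the bonds change in one stage.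

What about the frontier orbitals? The gap from the HOMO of partner B to the LUMO of partner A at B3LYP-D3(BJ)/def2-SVP, 5.3 eV, is larger than the gap from the HOMO of partner A to the LUMO of partner B at B3LYP-D3(BJ)/def2-SVP, 4.6 eV.

Now the energies. Unless the sentence names something else, read every energy as free energy (low modes after Grimme, 1 M) at ωB97M-V/def2-TZVP on geometries from B3LYP-D3(BJ)/def2-SVP in the gas phase and every barrier as measured from the separated molecules.

Where does the cost sit? The electronic distortion energy of partner B at B3LYP-D3(BJ)/def2-SVP in the gas phase, 5.6 kcal/mol, is smaller than that of partner A, 19.3 kcal/mol. The 19.3 kcal/mol of electronic energy to distort partner A, the 5.6 kcal/mol of electronic energy to distort partner B and the electronic interaction energy of -17.1 kcal/mol between them add up to the barrier of 7.8 kcal/mol in electronic energy above the separated molecules at B3LYP-D3(BJ)/def2-SVP in the gas phase.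

I check the medium next. Going from the gas phase to a conductor-like polarizable continuum model of acetonitrile at B3LYP-D3(BJ)/def2-SVP, in electronic energy, raises the barrier, counted from the separated molecules, by 1.3 kcal/mol. Going from the gas phase to the SMD (solvation model based on density) continuum model of acetonitrile at B3LYP-D3(BJ)/def2-SVP, in electronic energy, moves the barrier, counted from the separated molecules, by 0.3 kcal/mol: the two values count as about the same. Going from the gas phase to the SMD (solvation model based on density) continuum model of toluene at B3LYP-D3(BJ)/def2-SVP, in electronic energy, moves the barrier, counted from the separated molecules, by 0.7 kcal/mol: the two values count as about the same.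

The step as a whole carries a -14.0 kcal/mol reaction energy at ωB97M-V/def2-TZVP//B3LYP-D3(BJ)/def2-SVP in the gas phase, in free energy (low modes after Grimme, 1 M), between the separate, relaxed molecules of the two sides.

How high is the climb? With the saddle point and the minima on both sides kept as optimised at B3LYP-D3(BJ)/def2-SVP, the barrier in free energy (low modes after Grimme, 1 M) above the separated molecules in the gas phase comes to 20.7 kcal/mol at B3LYP-D3(BJ)/def2-SVP, 24.2 kcal/mol at M06-2X/6-31G(d), 20.4 kcal/mol at PBE0-D3(BJ)/def2-SVP, 23.3 kcal/mol at PBE0-D3(BJ)/def2-TZVP and 26.4 kcal/mol at ωB97M-V/def2-TZVP. The blind forecast of 23.0 kcal/mol for the barrier in free energy (low modes after Grimme, 1 M) above the separated molecules at ωB97M-V/def2-TZVP//B3LYP-D3(BJ)/def2-SVP in the gas phase proved 3.4 kcal/mol too low.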